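The bonds to be made and broken can be read from the labels of `CO[C:9](=[O:6])[CH-:1][N+:3]#[C:4]c1ccc(C#N)cc1>>CO[c:9]1[o:6][c:4](-c2ccc(C#N)cc2)[n:3][cH:1]1`. As drawn, from left to right, this step is a ring closure of a C-acyl nitrile ylide to an oxazole. C4-O6 is the new bond on the product side, and no bond between labelled atoms is gone outright. The reactant `CO[C:9](=[O:6])[CH-:1][N+:3]#[C:4]c1ccc(C#N)cc1` is one open-chain molecule, with a methyl ester at one end and a para-cyanophenyl group at the other. It carries a formal negative charge on C1, which bears one hydrogen, and a formal positive charge on N3. The product `CO[c:9]1[cH:1][n:3][c:4](-c2ccc(C#N)cc2)[o:6]1` is one neutral molecule, an isomer of the reactant, with a five-membered ring that holds one oxygen and one nitrogen. The new bond C4-O6 joins the carbonyl oxygen of the ester to the carbon at the other end of the chain. C9-O6 drops to a single bond, and O6 becomes the ring oxygen. C1-C9 rises to a double bond. C4-N3, drawn triple in the reactant, is drawn double in the product. The formal charges on C1 and N3 have no counterpart in the product as drawn. The methoxy group stands on C9, which is a ring carbon on the product side. The para-cyanophenyl group stands on C4, with its cyano group para to the ring carbon bonded to C4. The class is one in which one molecule becomes another; geometries, harmonic frequencies and energies are all computed at B3LYP-D3(BJ)/def2-SVP in the gas phase; both reaction energies are differences between the reactant and the product, each at its lowest located minimum, product side less reactant side; each species counts as an ideal gas at 1 atm, 298.15 K; what is called the entropy term is minus the temperature times the change of entropy: plus where entropy is lost, minus where it is gained. This step has an electronic reaction energy of -25.0 kcal/mol; in free energy it stands at -20.5 kcal/mol: a correction of +4.5 kcal/mol. The correction splits into +1.2 kcal/mol from zero-point energy and thermal enthalpy and +3.3 kcal/mol from the entropy term. Taking every class together, over 17,607 computed steps in which one molecule becomes another, none larger than 26 non-hydrogen atoms, the corrections have their median at +0.1 kcal/mol; -1.6 kcal/mol to +3.1 kcal/mol holds four in five; so the rule by the count of molecules reads, for a step of no known class: its electronic reaction energy unchanged, with 3.0 kcal/mol as the margin. Taken by itself, this class has 54 counted steps with a median correction of +4.0 kcal/mol, and +2.9 kcal/mol to +4.7 kcal/mol holds four in five; this step's own correction lies inside that range. On a further step of the class the estimate of the reaction energy in free energy is its electronic reaction energy plus 4.0 kcal/mol, with a margin of 1.1 kcal/mol, that range's farthest reach from its median, which covers at least four in five of the counted steps; neither margin says how accurate a reaction energy is at this level: each measures the spread of the correction. On this step the rule by the count of molecules adds nothing: -25.0 kcal/mol against -20.5 kcal/mol computed, 4.5 kcal/mol apart, outside the count's margin of 3.0 kcal/mol. With the class known, -25.0 kcal/mol plus 4.0 kcal/mol comes to -21.0 kcal/mol, which leaves 0.5 kcal/mol to the computed -20.5 kcal/mol, inside the class's margin of 1.1 kcal/mol; the nearer estimate is the class's. With the geometries unchanged, a better level, ωB97M-V/def2-TZVP, gives this step an electronic reaction energy of -32.5 kcal/mol.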